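Drawn as `c12CCCN(C(N(C[CH:1]=[CH2:5])c3n[nH]c([c:8]3)CCc3cc(cc(c3)OC)OC)=O)c2nc(C=O)cc1>>[CH2:5][C@@H:1]1CN(C(N2c3c(CCC2)ccc(n3)C=O)=O)c2[c:8]1c([nH]n2)CCc1cc(cc(OC)c1)OC`, the step has one bond to make, C1-C8, and none to break outright. C5-C1 falls to a single bond. C8 is the pyrazole ring carbon that carries the unpaired electron in the reactant, with no hydrogen on it. Its neighbours in the ring are the carbon bearing the dimethoxyphenyl ethyl chain and the carbon bearing the urea nitrogen. That nitrogen holds the allyl group, in which C1 is the inner alkene carbon and C5 the terminal methylene. The same nitrogen also holds the carbonyl group that joins it to the bicyclic unit with the formyl group. In the product, C1 is bonded to C8 and C5 is a methylene end bearing the unpaired electron. What happens here is an attack of an aryl radical on an allyl group that makes a five-membered ring. Two questions of geometry come next: how long is the new bond at the saddle point, and what length does C5-C1 have there? The alkene unit of the reactant has C5-C1 at 1.32 Å at the reactant end of the path. The computation shows C1-C8 at 2.30 Å at the saddle point, with C5-C1 of length 1.34 Å in the transition state beside it. The computed product has C1-C8 of length 1.51 Å at the end of the path and C5-C1 at 1.48 Å at the path's product end. What remains open is the energy: how high is the barrier, and what is the energy balance of the step? Throughout, the zero is the minimum on the reactant side, in gas-phase free energy (low modes after Grimme, 298 K, 1 atm). The origin of both energies and geometries is OrbMol v2, which is a neural network potential. The step has a 7.0 kcal/mol barrier. For its balance, the calculation yields a -31.2 kcal/mol reaction energy between the path's two minima. The path was followed from one starting conformer. The potential stands in for ωB97M-V/def2-TZVPD.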